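Which groups sit on the reacting atoms? In the alkyne `[CH:5]#[C:8]C(C)(C)c1cc(F)cc(F)c1`, the end carbon C5 carries one hydrogen. Its neighbour C8 carries a carbon that bears two methyl groups and a difluorophenyl ring, whose two fluorine atoms both stand meta to the point of attachment. In the sulfenic acid `C[S:7][OH:4]`, S7 carries a methyl group and O4, and O4 carries H4.

What does the step join, as drawn? The labelled reaction is `CC(C)(c1cc(F)cc(F)c1)[C:8]#[CH:5].C[S:7][OH:4]>>CC(C)(c1cc(F)cc(F)c1)/[CH:8]=[CH:5]/[S@@:7](C)=[O:4]`.

As drawn, from left to right, this step is a syn addition of a sulfenic acid to an alkyne over five centres, giving the vinyl sulfoxide.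

What stands on the product side? There is one molecule, `C[S@@:7](=[O:4])/[CH:5]=[CH:8]/C(C)(C)c1cc(F)cc(F)c1`, and it holds the atoms of both reactants. In it C5 carries S7 and one hydrogen, while C8 carries the former H4 and the carbon with the two methyl groups and the ring. S7 carries its methyl group, C5 and O4. O4 has no hydrogen on this side and is drawn with a double bond to S7, where the acid has a single bond. S7 is drawn with one defined configuration.

Which bonds are new, and which are gone? C8-H4 forms, and C5-S7 forms. O4-H4 breaks, as H4 passes from O4 to C8. C8-C5 is drawn triple in the alkyne and double in the product.

How do the groups stand at that double bond? S7 and H4 are drawn on one side of C8-C5. The hydrogen on C5 and the carbon with the two methyl groups are drawn on the other.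

One set of geometries, optimised at B3LYP-D3(BJ)/def2-SVP, serves both levels; each reaction energy is taken between the separate, relaxed molecules of the two sides; electronic energies in the gas phase are used throughout.

The reaction energy of this step is -26.4 kcal/mol at B3LYP-D3(BJ)/def2-SVP, -32.6 kcal/mol at B3LYP-D3(BJ)/def2-TZVP; that is a shift of -6.2 kcal/mol.

Over 289 counted steps of this class, the same change of level shifts the reaction energy by -5.9 kcal/mol in the median, by -6.6 kcal/mol to -4.5 kcal/mol in eight of ten; this step, one of those counted, lies inside that span.

Given a further step of the class, the estimate of the reaction energy at B3LYP-D3(BJ)/def2-TZVP is the value at B3LYP-D3(BJ)/def2-SVP less 5.9 kcal/mol, allowing 1.4 kcal/mol, that span's farthest reach from its median; it is the shift's spread that the margin measures: how near either level comes to the true value is another matter.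

Applied to this step, the rule turns -26.4 kcal/mol into -32.3 kcal/mol (less 5.9 kcal/mol), where B3LYP-D3(BJ)/def2-TZVP gives -32.6 kcal/mol; 0.3 kcal/mol apart, inside the margin.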